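`O=C1CC[N+:7](=[CH2:2])[N-:1]1.COC(=O)[CH:6]=[CH2:8]`

Notes to self: one alkene group swapped, same dipole. Start from what's drawn. The dipole is `C=[N+]1CCC(=O)[N-]1`, labelled `O=C1CC[N+:7](=[CH2:2])[N-:1]1`: N1 carries the negative charge and sits next to the ring carbonyl, N7 carries the positive charge, and C2 is the methylene end on N7. On the alkene, C8 is a plain methylene end and C6 bears the group. That group is methoxycarbonyl in `[CH2:8]=[CH:6]C(=O)OC` and trifluoroacetyl in `[CH2:8]=[CH:6]C(=O)C(F)(F)F`. The one change sits on C6 itself, an atom that gains a bond. Written out, the methoxycarbonyl member is `O=C1CC[N+:7](=[CH2:2])[N-:1]1.COC(=O)[CH:6]=[CH2:8]>>COC(=O)[C@@H:6]1[N:1]2C(=O)CC[N:7]2[CH2:2][CH2:8]1` and the trifluoroacetyl member is `O=C1CC[N+:7](=[CH2:2])[N-:1]1.O=C(C(F)(F)F)[CH:6]=[CH2:8]>>O=C1CC[N:7]2[CH2:2][CH2:8][C@H:6](C(=O)C(F)(F)F)[N:1]12`. Two bonds form, C2-C8 and N1-C6, in the same step.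

What would the swap do? The forecaster argued that the ester oxygen would blunt the pull of the methoxycarbonyl group on the alkene. The forecaster expected a much stronger pull from the trifluoroacetyl group, with its three fluorines and no such oxygen. A stronger acceptor on C6 should narrow the orbital separation between dipole and alkene. The forecaster concluded that the trifluoroacetyl member would have the lower barrier, and it put a figure on the gap.

Unless the sentence names something else, read every energy as electronic energy at ωB97M-V/def2-TZVP on geometries from B3LYP-D3(BJ)/def2-SVP in the gas phase and every barrier as measured from the separated molecules. The members are compared by their exo transition states, and the endo ones are left out. The blind forecast that the trifluoroacetyl member would have the lower barrier holds: the barrier in electronic energy above the separated molecules at ωB97M-V/def2-TZVP//B3LYP-D3(BJ)/def2-SVP in the gas phase for the trifluoroacetyl member, 3.5 kcal/mol, is lower than that for the methoxycarbonyl member, 5.2 kcal/mol. As for the size of the gap, the blind forecast of 4.0 kcal/mol for the gap by which the trifluoroacetyl member would lie below the other, both barriers taken in electronic energy above the separated molecules at ωB97M-V/def2-TZVP//B3LYP-D3(BJ)/def2-SVP in the gas phase, came out 2.3 kcal/mol too large. With the group swapped on C6, the barrier in electronic energy above the separated molecules at ωB97M-V/def2-TZVP//B3LYP-D3(BJ)/def2-SVP in the gas phase of the trifluoroacetyl member lies 1.7 kcal/mol below that of the methoxycarbonyl member.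

Now the transition states, bond by bond. The charges are IAO charges and the bond orders are of Wiberg's kind, in the IAO basis, at B3LYP-D3(BJ)/def2-SVP. The group sits on C6, and the bond C6 gains is N1-C6. The partner to look at then is C2-C8. At the transition state of the methoxycarbonyl member, N1-C6 is less advanced than C2-C8. At the transition state of the trifluoroacetyl member, C2-C8 is further along than N1-C6. The transition state is early in both members. Across the pair, the two members are about the same in the share of its change in bond order that C2-C8 has made, the share of its change in bond order that N1-C6 has made, the charge on C2 and the charge on N1, all at the transition state.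

Then the alkene carbons. The methoxycarbonyl member carries -0.17 e on C6 at the transition state of the methoxycarbonyl member, beside -0.28 e on C8. The trifluoroacetyl member carries -0.19 e on C6 at the transition state of the trifluoroacetyl member, beside -0.26 e on C8.

Where does the step end? The reaction energy in electronic energy between the separate, relaxed molecules of the two sides at ωB97M-V/def2-TZVP//B3LYP-D3(BJ)/def2-SVP in the gas phase for the methoxycarbonyl member, -43.9 kcal/mol, and that for the trifluoroacetyl member, -43.7 kcal/mol, are about the same. And for comparison, the barrier in electronic energy above the separated molecules at B3LYP-D3(BJ)/def2-SVP in the gas phase for the methoxycarbonyl member, -0.3 kcal/mol, is higher than that for the trifluoroacetyl member, -3.1 kcal/mol.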